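`Cl[CH2:7][C:6]([CH:8]=[N+:9]=[N-:3])=[O:4]>>[N:3]#[N:9].Cl[CH2:7][CH:8]=[C:6]=[O:4]`

`O=[C:6]([CH:8]=[N+:9]=[N-:3])[CH2:7]C(F)(F)F>>[N:3]#[N:9].O=[C:6]=[CH:8][CH2:7]C(F)(F)F`

The pair shown is made of two reactions of a single class: each time, from left to right as drawn, a Wolff rearrangement.

The chloro member and the trifluoromethyl member share one reacting frame. On the left-hand side of each stands a single molecule: C6 carries O4 and is bonded to C7 and to C8, and C8 carries a chain of two nitrogens, N9 and then N3, with N9 formally positive and N3 formally negative. On the right-hand side of each stand two molecules: dinitrogen, made of N3 and N9, and a ketene in which O4 is bonded to C6, C6 to C8, and C8 to C7. The right-hand side has one new bond, C7-C8, which forms between two carbons that are apart on the left-hand side. Two bonds are gone: C7-C6 breaks and C8-N9 breaks. C6-C8 rises to a double bond, and N9-N3 stands as a triple bond in the dinitrogen. The one group that is changed sits on C7: the chloro member has a chlorine atom there, the trifluoromethyl member a trifluoromethyl group. On each side this group is bonded directly to C7, an atom whose bonds change; the carbon neighbour of C7 in the frame is C6 on the left-hand side and C8 on the right-hand side.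

Either member's reaction energy is a difference between the separate, relaxed molecules of the two sides: right-hand side less left-hand side; lower means more negative or less positive, and a lower member is named only where the two differ by more than 1.0 kcal/mol; the four numbers rest on the structures optimised at B3LYP-D3(BJ)/def2-SVP, on which the harmonic frequencies are computed at the same level; what is compared throughout is the reaction energy at B3LYP-D3(BJ)/def2-SVP in the gas phase; the conditions behind a free energy are an ideal gas at 1 atm for each molecule, and 298.15 K; one molecule ends as two in both reactions: translation and rotation are gained at the cost of vibration, a gain of entropy that the free energy counts and the electronic energy does not. In electronic energy the chloro member shows a reaction energy of -22.8 kcal/mol, the trifluoromethyl member one of -23.4 kcal/mol, 0.6 kcal/mol from each other: no lower member is named. In free energy, -35.0 kcal/mol is computed as the reaction energy of the chloro member, -36.3 kcal/mol as that of the trifluoromethyl member; the trifluoromethyl member's reaction energy is the lower of the two, by 1.3 kcal/mol. The trifluoromethyl member's reaction energy less the chloro member's equals the energy of an exchange on paper, in which the trifluoromethyl member's reaction runs forwards and the chloro member's backwards. The shifts from electronic energy to free energy are -12.2 kcal/mol (the chloro member) and -12.9 kcal/mol (the trifluoromethyl member): the difference goes from -0.6 kcal/mol to -1.3 kcal/mol, a change of 0.7 kcal/mol. For this class the count runs over 135 pairs, which draw on 108 reactions: one reaction energy shifts by 12.5 kcal/mol and a pair's difference by 0.4 kcal/mol (median sizes); in eight pairs out of ten the difference changes by 0.7 kcal/mol at most; 63 pairs can be ranked in electronic energy, and in free energy the ranking is unchanged in 48, reversed in none and lost, as too close, in 15; the pairs counted for the class include this pair. In the case of one more pair from this class, the difference in electronic energy serves as the estimate in free energy, to within 0.7 kcal/mol eight times out of ten; the lower member stays the lower in 48 of 63 pairs that can be ranked; single reaction energies are shifted at least twice as much, 12.5 kcal/mol against 0.4 kcal/mol in the median; the accuracy of the harmonic treatment is not what these counts test. This pair's own difference changes by 0.7 kcal/mol between the two settings, within the rule's 0.7 kcal/mol; and a ranking is possible in free energy (the trifluoromethyl member lower) but not in electronic energy.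

How often such an estimate holds was counted on some computed cases of the class; for further cases it may hold less often.

B3LYP-D3(BJ)/def2-SVP puts the electronic reaction energies too high: on the same geometries ωB97M-V/def2-TZVP gives -34.3 kcal/mol for the chloro member and -35.2 kcal/mol for the trifluoromethyl member.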